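`COC(=O)[C:9]1(C(=O)OC)[CH2:1][N:8]1c1ccccc1`

Two methyl ester groups share one carbon of a ring, a phenyl group sits on the ring nitrogen, and the third ring atom is a plain methylene. The ring has three members, two carbons and one nitrogen. In the labels, C9 is the carbon with the two ester groups, and it carries no hydrogen. C1 is the methylene, with its two hydrogens and nothing else. N8 is the nitrogen, bonded to both ring carbons and to the phenyl group.

The reaction as drawn is `COC(=O)[C:9]1(C(=O)OC)[CH2:1][N:8]1c1ccccc1>>COC(=O)[C-:9](C(=O)OC)[N+:8](c1ccccc1)=[CH2:1]`.

Now read the two sides against each other. On the left, the three ring atoms are all bonded to one another. On the right, C9-C1 breaks, so the ring is open and a chain of three atoms remains, with N8 in the middle. N8 stays bonded to both carbons, and N8-C1 rises to a double bond. The right-hand side also carries two formal charges, a plus on N8 and a minus on C9. The minus stands on the carbon with both ester groups, and the plus stands on the nitrogen with the phenyl group. The molecule as a whole stays neutral.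

Nothing comes in from outside and nothing leaves: one molecule goes in and one comes out, with the same atoms. No hydrogen changes place, and the methylene ends up as the terminal carbon of the chain. For anyone planning to use this ring, the practical question is plain. How high is the barrier to opening it?

Each number in a solvent rests on single points at the gas-phase geometries, in electronic energy at B3LYP-D3(BJ)/def2-SVP, and is set against the gas phase; the barrier is counted from the minimum at the reactant end of the path; up to 0.5 kcal/mol counts as about the same.

For this ring opening the calculation finds a barrier of 28.0 kcal/mol in the gas phase.

Both ester groups stay on C9 from one end of the step to the other.

The conductor-like model lowers the barrier by 1.7 kcal/mol in acetonitrile and lowers it by 0.9 kcal/mol in toluene.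

The phenyl group stays on N8 throughout the step.

SMD lowers the barrier by 0.7 kcal/mol in acetonitrile and lowers it by 0.3 kcal/mol in toluene: the second counts as about the same as in the gas phase.

The two continuum models part most for acetonitrile: SMD gives a barrier 1.0 kcal/mol higher than the conductor-like model.

The charges are IAO charges.

The labelled atoms are C9, the ring carbon with the two ester groups, C1, the ring methylene, and N8, the ring nitrogen with the phenyl group; C9-C1 breaks and N8-C1 rises to a double bond.

At the transition state the labelled atoms bear 0.13 e less charge, signs aside, than at the reactant end of the path.

In every 100 steps computed alike whose labelled atoms bear over 0.10 e less charge, signs aside, at the transition state, acetonitrile in the conductor-like model lowers the barrier in 31, raises it in 33 and leaves it about the same in 36: this step belongs to the 31 with the lower barrier; in SMD acetonitrile lowers this step's barrier.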